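Let us start with what the drawing shows. The hydrogen member is `[H]/[N:5]=[C:3](N)\[CH:6]=[CH:8]/C`, and the hydroxy member is `[H]/[N:5]=[C:3](N)\[C:6](O)=[CH:8]/C`. In both, a chain of four atoms runs from the imine nitrogen N5 through C3 and C6 to the alkene carbon C8. C3 carries an amino group and C8 carries a methyl group. The new bond C8-N5 forms, and we get a ring of four atoms, as in `C[CH:8]1[CH:6]=[C:3](N)[NH:5]1`. The one thing we change is the group on C6. C6 takes no part in the new bond. It sits next to C8, between the two ends of the chain.

What would we say with the pen alone? The forecaster reasoned that the oxygen on C6 and the amino group on C3 would both feed electron density toward N5 and stabilise the open chain, but it was mistaken about the oxygen, whose lone pair feeds C8 and not N5. It thought that the hydrogen of the hydroxy group could also lie close to N5. The forecaster argued that N5 would have to twist toward C8 on the way up, and that this stabilisation would then be given up. The forecaster concluded that the hydroxy member would start from a deeper minimum. It therefore expected the hydrogen member to have the lower barrier.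

Before we write any energy on the board: energies are given in electronic energy at ωB97M-V/def2-TZVP//B3LYP-D3(BJ)/def2-SVP in the gas phase, unless something else is named, and a barrier is counted from the minimum at the reactant end of the path. On the order of the two members, the blind forecast that the hydrogen member would have the lower barrier holds: the barrier in electronic energy above the minimum at the reactant end of the path at ωB97M-V/def2-TZVP//B3LYP-D3(BJ)/def2-SVP in the gas phase for the hydroxy member, 63.1 kcal/mol, is higher than that for the hydrogen member, 59.3 kcal/mol. For the size of the gap we have this: the blind forecast of 3.0 kcal/mol for the gap by which the hydrogen member would lie below the other, both barriers taken in electronic energy above the minimum at the reactant end of the path at ωB97M-V/def2-TZVP//B3LYP-D3(BJ)/def2-SVP in the gas phase, came out 0.8 kcal/mol too small, which counts as a hit. In the calculation, the barrier in electronic energy above the minimum at the reactant end of the path at ωB97M-V/def2-TZVP//B3LYP-D3(BJ)/def2-SVP in the gas phase of the hydroxy member lies 3.8 kcal/mol above that of the hydrogen member.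

Now we look at each saddle point, where the reacting atoms form a ring of four atoms. The bond to ask about is the one that closes the ring, and C8-N5 at the transition state of the hydrogen member, 2.11 Å, and that bond at the transition state of the hydroxy member, 2.10 Å, are about the same. Where does each saddle point stand along its path? We note the convention, bond orders are Wiberg bond orders in the IAO basis, at B3LYP-D3(BJ)/def2-SVP. By that measure the transition state of the hydrogen member is central, and the transition state of the hydroxy member is late. What remains is where each step ends: the reaction energy in electronic energy between the minima at the two ends of the path at ωB97M-V/def2-TZVP//B3LYP-D3(BJ)/def2-SVP in the gas phase for the hydroxy member, 26.1 kcal/mol, is higher than that for the hydrogen member, 20.5 kcal/mol.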